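The ring in which the bonds change takes its five atoms from two molecules, as this labelled reaction draws them: `CC(C)(C)[N+:4](=[CH2:3])[O-:7].C[C:2]#[CH:6]>>CC(C)(C)[N:4]1[CH2:3][C:2](C)=[CH:6][O:7]1`. The step drawn here, read from left to right, is a 1,3-dipolar cycloaddition of a nitrone to an alkyne. The nitrone `[CH2:3]=[N+:4]([O-:7])C(C)(C)C` brings three of these atoms, C3, N4 and O7, and the alkyne `[CH:6]#[C:2]C` brings the other two, C2 and C6. The product `C[C:2]1=[CH:6][O:7][N:4](C(C)(C)C)[CH2:3]1` is one molecule, in which N4, C3, C2, C6 and O7 make up a five-membered ring. In the nitrone, C3 is a methylene end double-bonded to N4; N4 bears a tert-butyl group and a formal positive charge, and O7 bears a formal negative charge. In the alkyne, C2 bears a methyl group, C6 bears a hydrogen, and a triple bond joins these two carbons. C3-C2 is a new bond, joining the methylene end of the nitrone to the alkyne carbon that bears the methyl group. O7-C6 is the second new bond, joining the nitrone oxygen to the alkyne carbon that bears the hydrogen. C3-N4 drops to a single bond. C2-C6 is a triple bond on the reactant side and a double bond on the product side. N4 and O7 carry no formal charge in the product. In this class two molecules become one; energies, geometries and harmonic frequencies alike come from B3LYP-D3(BJ)/def2-SVP, gas phase; both reaction energies are taken between the separate, relaxed molecules of the two sides, the reactant side's energy being taken off the product side's. The correction of this step is +4.1 kcal/mol: its reaction energy is -47.1 kcal/mol in electronic energy and -43.0 kcal/mol with zero-point energy. Zero-point energy is what vibrations hold even at absolute zero; one molecule made from two has more vibrations than the two had together. For the 22,029 computed steps of whatever class in which two molecules become one, the largest with 28 non-hydrogen atoms, the corrections have their median at +4.5 kcal/mol; +3.4 kcal/mol to +5.6 kcal/mol holds four in five; a step of an unknown class can go by this: add 4.5 kcal/mol to its electronic reaction energy, give or take 1.1 kcal/mol. That count is mostly of cycloadditions, though, and a whole class of any kind can lie outside its margin. For the 424 steps counted in this class alone the correction has a median of +3.9 kcal/mol and spans +3.3 kcal/mol to +4.3 kcal/mol in four cases of five; this step's own correction lies inside that range. On a further step of the class the estimate of the reaction energy with zero-point energy is its electronic reaction energy plus 3.9 kcal/mol, give or take 0.6 kcal/mol (how far that range reaches from its median); neither margin says how accurate a reaction energy is at this level: each measures the spread of the correction. The coarser rule, worked on this step, gives -42.6 kcal/mol where the calculation has -43.0 kcal/mol: 0.4 kcal/mol apart, inside the coarser rule's margin of 1.1 kcal/mol. With the class's median instead, -47.1 kcal/mol plus 3.9 kcal/mol makes -43.2 kcal/mol, 0.2 kcal/mol away from the computed -43.0 kcal/mol, inside the class's margin of 0.6 kcal/mol; the nearer estimate is the class's.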